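The trimethylsilyl member: `C[Si](C)(C)[C-:8]([CH:1]=[CH2:4])[N+:7](C)=[CH2:9]>>C[Si](C)(C)[C:8]1=[CH:1][CH2:4][CH2:9][N:7]1C`

The 4-methoxyphenyl member: `COc1ccc([C-:8]([CH:1]=[CH2:4])[N+:7](C)=[CH2:9])cc1>>COc1ccc([C:8]2=[CH:1][CH2:4][CH2:9][N:7]2C)cc1`

The two reactions shown share their class: either one, taken from left to right as drawn, is a 1,5-electrocyclisation of a C-vinyl azomethine ylide.

Both reactions are built on one chain of five atoms: C4, C1, C8, N7 and C9. On the left-hand side of each stands an open-chain ylide. C8 carries the formal negative charge and N7 the formal positive charge, with one double bond between C1 and C4 and another between N7 and C9. On the right-hand side of each stands a neutral five-membered ring made up of N7 and four carbons. The C9-C4 bond is the new one, and it closes the ring. C8-C1 rises to a double bond, N7-C9 drops to a single bond, and C1-C4 drops to a single bond. Both formal charges are gone.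

One group is changed. The trimethylsilyl member has a trimethylsilyl group joined to C8 through silicon. The 4-methoxyphenyl member has a 4-methoxyphenyl group joined to C8 through a ring carbon, with the methoxy oxygen on the ring carbon opposite. On both sides of each reaction the group stands directly on C8, an atom whose bond to C1 changes, and two bonds from each of C4 and C9.

What is compared throughout is the electronic reaction energy in the gas phase; at neither level is a structure relaxed again: reactants and products stand as optimised at B3LYP-D3(BJ)/def2-SVP; reaction energies are ranked with their signs, the more negative being the lower, and not ranked at 1.0 kcal/mol or less apart; right-hand side less left-hand side, taken between the reactant and the product, each at its lowest located minimum: that is either member's reaction energy.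

At B3LYP/def2-SVP the trimethylsilyl member shows a reaction energy of -41.7 kcal/mol, the 4-methoxyphenyl member one of -39.7 kcal/mol; the difference comes to 2.0 kcal/mol, and the lower value belongs to the trimethylsilyl member.

The reaction energies at B3LYP-D3(BJ)/def2-SVP are -41.0 kcal/mol (the trimethylsilyl member) and -39.0 kcal/mol (the 4-methoxyphenyl member); the two differ by 2.0 kcal/mol, with the trimethylsilyl member the lower.

Run the 4-methoxyphenyl member's reaction forwards and the trimethylsilyl member's backwards, on paper: the energy of that exchange is the 4-methoxyphenyl member's reaction energy less the trimethylsilyl member's.

As the level changes, the trimethylsilyl member's reaction energy shifts by +0.7 kcal/mol, the 4-methoxyphenyl member's by +0.7 kcal/mol: the difference stays at +2.0 kcal/mol, the same to the tenth.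

For this class the count runs over 122 pairs, which draw on 78 reactions: a reaction energy shifts by 0.6 kcal/mol in the median, a difference by 0.2 kcal/mol (sizes only); eight in ten differences change by 0.7 kcal/mol at most; a lower member is named at B3LYP/def2-SVP in 107 pairs; at B3LYP-D3(BJ)/def2-SVP that member stays lower in 105, gives way in none, and the call is too close in 2; this pair was itself counted.

For one more pair from the class, the difference at B3LYP/def2-SVP is kept as the estimate at B3LYP-D3(BJ)/def2-SVP, with 0.7 kcal/mol either way covering eight cases out of ten; of the 107 ranked pairs the ranking survives in 105; for a single reaction energy the median shift is 0.6 kcal/mol, two times the difference's 0.2 kcal/mol or more; the 0.7 kcal/mol reflects how the differences scatter, not how accurate either level is.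

The rule holds exactly here: the difference is the same to the tenth at both settings; the ranking is the same both times: the trimethylsilyl member lies lower at B3LYP/def2-SVP and at B3LYP-D3(BJ)/def2-SVP.

How often such an estimate holds was counted on some computed cases of the class; for further cases it may hold less often.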